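Start with what is drawn: `O=[N+]([O-])c1ccc([N:3]=[N+:1]=[N-:8])cc1.O=C1OC[CH:2]=[CH:4]1>>O=C1OC[C@H:2]2[N:3](c3ccc([N+](=O)[O-])cc3)[N:1]=[N:8][C@@H:4]12`. What sits on the reacting atoms? N3 is the azide nitrogen that carries the aryl ring with its para nitro group. N8 is the free end of the azide, and N1 stands between these two. On the other partner, C4 carries the lactone carbonyl and C2 carries the ring methylene. The alkene lies in a five-membered lactone ring. Two bonds form, N3-C2 and N8-C4.

The step drawn here, read from left to right, is a 1,3-dipolar cycloaddition of an azide to an alkene.

What could anyone say about the barrier from this alone? The forecaster reasoned that the nitro group would lower the vacant orbitals of the azide and the lactone carbonyl those of the alkene. It reasoned that neither frontier-orbital pairing would then be strongly favoured. The forecaster expected no sharp acceleration on that account. The forecaster thought that pyramidalization at C2 and C4 should be cheaper in the cyclic alkene. For the energy of the whole step, the forecaster argued that trading two pi bonds for two sigma bonds should pay strongly. The forecaster expected the lost delocalization in the azide and the new fused bicycle to take back part of that gain.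

A sceptic asks next what a barrier is counted in, and from where. Unless something else is named, barriers are counted from the separated molecules and given in electronic energy, in the gas phase, at ωB97M-V/def2-TZVP//B3LYP-D3(BJ)/def2-SVP. How high is the saddle point on that count? The calculation arrives at a barrier of 20.0 kcal/mol above the separated molecules, in electronic energy at ωB97M-V/def2-TZVP//B3LYP-D3(BJ)/def2-SVP in the gas phase. The blind forecast of 22.0 kcal/mol for the barrier in electronic energy above the separated molecules at ωB97M-V/def2-TZVP//B3LYP-D3(BJ)/def2-SVP in the gas phase lies 2.0 kcal/mol over the calculated value and counts as a hit.

Is that the only number worth quoting? Adding the vibrational zero point brings a barrier of 20.9 kcal/mol above the separated molecules, in electronic energy with zero-point energy at ωB97M-V/def2-TZVP//B3LYP-D3(BJ)/def2-SVP in the gas phase. Next comes a barrier of 20.5 kcal/mol above the separated molecules, in enthalpy at ωB97M-V/def2-TZVP//B3LYP-D3(BJ)/def2-SVP in the gas phase. What about the quantity that a rate depends on? The free energy of activation is the difference in Gibbs free energy between the transition state and the reactants. Here the saddle point stands at a barrier of 33.5 kcal/mol above the separated molecules, in free energy (harmonic, 1 atm) at ωB97M-V/def2-TZVP//B3LYP-D3(BJ)/def2-SVP in the gas phase. Does the treatment of the soft vibrations matter? Replacing it yields a barrier of 34.6 kcal/mol above the separated molecules, in free energy (low modes after Grimme, 1 atm) at ωB97M-V/def2-TZVP//B3LYP-D3(BJ)/def2-SVP in the gas phase. The standard state remains to be asked about. Moving it gives a barrier of 31.6 kcal/mol above the separated molecules, in free energy (harmonic, 1 M) at ωB97M-V/def2-TZVP//B3LYP-D3(BJ)/def2-SVP in the gas phase. Applying both choices yields a barrier of 32.7 kcal/mol above the separated molecules, in free energy (low modes after Grimme, 1 M) at ωB97M-V/def2-TZVP//B3LYP-D3(BJ)/def2-SVP in the gas phase.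

Where does the step lead? The path shows a reaction energy that comes to -12.0 kcal/mol between the minima at the two ends of the path, in electronic energy at B3LYP-D3(BJ)/def2-SVP in the gas phase. Its two ends carry a reaction energy that comes to -16.9 kcal/mol between the minima at the two ends of the path, in electronic energy at ωB97M-V/def2-TZVP//B3LYP-D3(BJ)/def2-SVP in the gas phase. The step has a reaction energy that comes to -24.7 kcal/mol between the separate, relaxed molecules of the two sides, in electronic energy at ωB97M-V/def2-TZVP//B3LYP-D3(BJ)/def2-SVP in the gas phase. On the energy of the whole step: the blind forecast of -26.0 kcal/mol for the reaction energy in electronic energy between the separate, relaxed molecules of the two sides at ωB97M-V/def2-TZVP//B3LYP-D3(BJ)/def2-SVP in the gas phase lies 1.3 kcal/mol under the calculated value and counts as a hit.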